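`COCC[C:1]#[CH:9].C[BH:4]C`

I start with what sits on the reacting atoms. C9 is the terminal alkyne carbon and carries one hydrogen. C1 is its triple-bonded neighbour and carries the chain that ends in the methoxy group. B4 carries two methyl groups and H4. I write the step down: `COCC[C:1]#[CH:9].C[BH:4]C>>COCC[C:1](=[CH2:9])[B:4](C)C`

As drawn, from left to right, this step is a hydroboration of an alkyne by a free monomeric borane, boron and hydrogen adding to one side over four centres.

I count the bonds at stake. C1-B4 forms. C9-H4 forms. B4-H4 breaks. That makes two bonds formed and one broken, with boron on C1 and the former H4 on C9.

What would one expect from these structures alone? The forecaster reasoned that the empty orbital on boron would engage the triple bond from the complex. The C1-B4 bond should therefore develop ahead of the hydrogen transfer. The forecaster expected H4 to reach C9 only once positive charge had begun to gather on that carbon. The forecaster judged boron strongly electrophilic and the alkyne electron-rich, and it concluded that the transition state would be early. It pictured a single saddle crossed without a pause, in one stage. The forecaster thought that boron on the substituted carbon C1 was the less favoured orientation, and it reasoned that this would raise the barrier.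

I commit to those questions and follow the path now. Barriers are counted from the complex of the two partners; unless something else is named they are given in electronic energy, in the gas phase, at B3LYP-D3(BJ)/def2-SVP. The bond orders are of Wiberg's kind, in the IAO basis.

I take C1-B4, C9-H4 and B4-H4 as my three gauges. 2% into the stretch of the path in which the bonds change, the electronic energy at B3LYP-D3(BJ)/def2-SVP in the gas phase stands at 2.3 kcal/mol above the complex of the two partners; C1-B4 is 2.33 Å long (bond order 0.18), C9-H4 is 2.38 Å long (0.01), B4-H4 is 1.22 Å long (0.94).

Where does the transition state lie? The transition state comes at 43% of the stretch of the path in which the bonds change.

How high is that point? The climb comes out as a barrier of 5.8 kcal/mol in electronic energy above the complex of the two partners at ωB97M-V/def2-TZVP//B3LYP-D3(BJ)/def2-SVP in the gas phase. Beside it stands a barrier of 5.1 kcal/mol in electronic energy above the complex of the two partners at B3LYP-D3(BJ)/def2-SVP in the gas phase. The blind forecast of 11.0 kcal/mol for the barrier in electronic energy above the complex of the two partners at B3LYP-D3(BJ)/def2-SVP in the gas phase was 5.9 kcal/mol too high.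

The blind forecast that the transition state would be early holds: the three forming and breaking bonds have made 27% of their change in bond order at the transition state, on average: by that measure (under 40% early, over 60% late) it is early; where it lies on the way, in per cent of the stretch, is another measure.

Do the bonds change together or one after the other? The blind forecast that C1-B4 would change before C9-H4 along the path holds: along the path C1-B4 changes before C9-H4. C1-B4 is half changed at 45% of the stretch of the path in which the bonds change, and C9-H4 is half changed at 60% of that stretch.

What shape does the whole passage take? The blind forecast that the path would run in one stage holds: the path runs in one stage.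

Then I check my gauges again, with C9-H4 and B4-H4 in view. 75% into the stretch of the path in which the bonds change, the electronic energy at B3LYP-D3(BJ)/def2-SVP in the gas phase stands at 12.8 kcal/mol below the complex of the two partners; C1-B4 is 1.56 Å long (bond order 0.89), C9-H4 is 1.15 Å long (0.77), B4-H4 is 1.68 Å long (0.16).

At 75% of that stretch the path is not yet at its end: the energy there lies 33.5 kcal/mol above the minimum at the product end of the path. The calculation gives a reaction energy in electronic energy between the minima at the two ends of the path at B3LYP-D3(BJ)/def2-SVP in the gas phase that comes to -46.3 kcal/mol.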